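Notes to self on the shift of the aminooxy group in `C=[C:5]([O:7]N)/[CH:3]=[CH:9]/O`. Reading the drawing: C5 carries a terminal methylene group, the aminooxy oxygen O7 and the carbon C3. C3 is double-bonded to C9, and C9 carries a hydroxyl group. O7 has the amino nitrogen on its other side. So the reacting atoms C5, C3, C9 and O7 sit in a row of three carbons with the oxygen hanging on one end.

The product is `C=[C:5]=[CH:3][CH:9](O)[O:7]N`. Here O7 sits on C9, next to the hydroxyl group, and C5 has double bonds to both of its carbon neighbours. Reading off what must happen: C9-O7 forms and C5-O7 breaks. C9-C3 drops to a single bond, and C5-C3 rises to a double bond. The oxygen travels from one end of the three-carbon unit to the other end, taking its amino group along. At the saddle point the reacting atoms form a ring of four atoms: C5, C3, C9 and O7.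

Questions to keep open while going on. How high is the barrier for pushing O7 across through that ring? Which side of the step, the diene or the allene, comes out as the one with the energy in its favour? And how does the answer depend on the level named next to the number?

Convention before any number: unless something else is named, an energy here is an electronic energy at B3LYP-D3(BJ)/def2-SVP in the gas phase, and a barrier is counted from the minimum at the reactant end of the path. The saddle point and the two minima were optimised at that level, and every other level is a single point on those structures.

For the geometry's own level the calculation finds a barrier of 63.7 kcal/mol in electronic energy above the minimum at the reactant end of the path at B3LYP-D3(BJ)/def2-SVP in the gas phase. The two ends of the path are separated by an 18.0 kcal/mol reaction energy in electronic energy between the minima at the two ends of the path at B3LYP-D3(BJ)/def2-SVP in the gas phase.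

Now the same method with the dispersion correction left off, which yields a barrier of 64.0 kcal/mol in electronic energy above the minimum at the reactant end of the path at B3LYP/def2-SVP//B3LYP-D3(BJ)/def2-SVP in the gas phase. Set against the starting level, in electronic energy in the gas phase, the change from B3LYP-D3(BJ)/def2-SVP to B3LYP/def2-SVP//B3LYP-D3(BJ)/def2-SVP moves the barrier, counted from the minimum at the reactant end of the path, by 0.3 kcal/mol, which counts as about the same. The reaction energy there comes out as a 17.7 kcal/mol reaction energy in electronic energy between the minima at the two ends of the path at B3LYP/def2-SVP//B3LYP-D3(BJ)/def2-SVP in the gas phase.

Next level on my list, with the triple-zeta basis: the single points return a barrier of 71.3 kcal/mol in electronic energy above the minimum at the reactant end of the path at M06-2X/def2-TZVP//B3LYP-D3(BJ)/def2-SVP in the gas phase. As for the shift, in electronic energy in the gas phase, the change from B3LYP-D3(BJ)/def2-SVP to M06-2X/def2-TZVP//B3LYP-D3(BJ)/def2-SVP raises the barrier, counted from the minimum at the reactant end of the path, by 7.6 kcal/mol. Between the ends of the path I note a 14.9 kcal/mol reaction energy in electronic energy between the minima at the two ends of the path at M06-2X/def2-TZVP//B3LYP-D3(BJ)/def2-SVP in the gas phase.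

Final level, same triple-zeta basis: here the step has a barrier of 67.3 kcal/mol in electronic energy above the minimum at the reactant end of the path at ωB97M-V/def2-TZVP//B3LYP-D3(BJ)/def2-SVP in the gas phase. Its two minima are separated by a 14.7 kcal/mol reaction energy in electronic energy between the minima at the two ends of the path at ωB97M-V/def2-TZVP//B3LYP-D3(BJ)/def2-SVP in the gas phase. For the comparison with the geometry's own level, in electronic energy in the gas phase, the change from B3LYP-D3(BJ)/def2-SVP to ωB97M-V/def2-TZVP//B3LYP-D3(BJ)/def2-SVP raises the barrier, counted from the minimum at the reactant end of the path, by 3.6 kcal/mol.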